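`C[C:3]1=[C:9](C2CCCC2)[CH2:6][C:5](=[O:4])[CH2:2]1>>C[C:3]([C:9](C1CCCC1)=[CH2:6])=[CH2:2].[C-:5]#[O+:4]`

`C[C:3]1=[C:9](c2ccccc2Cl)[CH2:6][C:5](=[O:4])[CH2:2]1>>C[C:3]([C:9](c1ccccc1Cl)=[CH2:6])=[CH2:2].[C-:5]#[O+:4]`

One class holds both reactions shown: taken from left to right as drawn, either one is a cheletropic loss of carbon monoxide from a cyclic ketone to a diene.

Both reactions start from one molecule, a ketone with a five-membered ring, and both end in two molecules, a diene and carbon monoxide. On the left-hand side the ring runs through C2, C3, C9, C6 and C5. C5 carries the carbonyl oxygen O4, and C3 and C9 share the ring double bond. On the right-hand side C5 and O4 stand apart as carbon monoxide, and C2, C3, C9 and C6 form the open chain of the diene.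

Two ring bonds are gone, C6-C5 and C2-C5. C6-C9 rises to a double bond, and so does C3-C2, while C9-C3 drops to a single bond. C5-O4 becomes the triple bond of carbon monoxide.

The one group that is changed stands on C9. The cyclopentyl member has a saturated five-membered carbon ring there, and the 2-chlorophenyl member has a benzene ring with chlorine on the carbon next to the point of attachment. On the left-hand side this group sits directly on C9, an atom whose bonds change, at one end of the ring double bond. On the right-hand side it sits on that same atom, now an inner carbon of the diene between C3 and C6.

A reaction energy is, for both members, the difference between the separate, relaxed molecules of the two sides, left-hand side subtracted from right-hand side; what is compared throughout is the reaction energy at B3LYP-D3(BJ)/def2-SVP in the gas phase; structures are not part of the comparison: reactants and products are those of B3LYP-D3(BJ)/def2-SVP, and so are the harmonic frequencies; which member has the lower, that is the more negative, reaction energy is said only for differences above 1.0 kcal/mol; the conditions behind a free energy are an ideal gas at 1 atm for each molecule, and 298.15 K; where one molecule becomes two, vibration is traded for the free motion of a further molecule, and the entropy so gained puts the reaction energy in free energy below the electronic one.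

For the reaction energy in electronic energy the calculation returns 32.9 kcal/mol for the cyclopentyl member and 32.8 kcal/mol for the 2-chlorophenyl member, 0.1 kcal/mol from each other: no lower member is named.

Taken in free energy, the reaction energy is 19.6 kcal/mol in the cyclopentyl member's case and 18.4 kcal/mol in the 2-chlorophenyl member's; the 2-chlorophenyl member's reaction energy is the lower of the two, by 1.2 kcal/mol.

The 2-chlorophenyl member's reaction energy less the cyclopentyl member's equals the energy of an exchange on paper, in which the 2-chlorophenyl member's reaction runs forwards and the cyclopentyl member's backwards.

The step from electronic energy to free energy changes the reaction energy of the cyclopentyl member by -13.3 kcal/mol and that of the 2-chlorophenyl member by -14.4 kcal/mol: the difference goes from -0.1 kcal/mol to -1.2 kcal/mol, a change of 1.1 kcal/mol.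

From 264 reactions of this class 320 pairs were formed and counted: a reaction energy shifts by 14.8 kcal/mol in the median, a difference by 0.3 kcal/mol (sizes only); eight in ten differences change by 0.7 kcal/mol at most; for the 192 pairs that can be ranked in electronic energy, the ranking in free energy is the same in 163, reversed in none and too close to call in 29; this pair is one of the pairs counted for the class.

Looking ahead to the next pair of this class, estimate the difference in free energy by the one in electronic energy; eight times out of ten the two lie within 0.7 kcal/mol; the ranking is kept in 163 of 192 ranked pairs; one reaction energy alone shifts by 14.8 kcal/mol in the median, at least double the 0.3 kcal/mol of a difference; the 0.7 kcal/mol reflects how the differences scatter, not how accurate the harmonic treatment is.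

Held against that rule, this pair's difference changes by 1.1 kcal/mol, outside the rule's 0.7 kcal/mol; no ranking can be given in electronic energy; in free energy the 2-chlorophenyl member is the lower.

How often such an estimate holds was counted on some computed cases of the class; for further cases it may hold less often.

On the same geometries the more reliable ωB97M-V/def2-TZVP gives electronic reaction energies of +27.4 kcal/mol for the cyclopentyl member and +27.0 kcal/mol for the 2-chlorophenyl member.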